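`C[C:9]#[N+:8][CH-:4]/[C:6](C)=[N:2]/C1CC1`

Start with what sits on the reacting atoms. C9 carries a methyl group and is tied by a triple bond to N8, which bears the formal plus charge. Along the chain, C4 is a CH carbon with the formal minus charge, and it is joined to C6, which carries another methyl group. C6 is double-bonded to N2, and N2 carries the cyclopropyl group. The reaction as drawn is `C[C:9]#[N+:8][CH-:4]/[C:6](C)=[N:2]/C1CC1>>C[c:9]1[n:8][cH:4][c:6](C)[n:2]1C1CC1`. As drawn, from left to right, this step is a ring closure of a C-imidoyl nitrile ylide to an imidazole.

C9 and N2 are the atoms that meet, and C9-N2 is the new bond. The product has a five-membered ring, the two methyl groups and the cyclopropyl group are all still on it, and the formal charges are gone. How high is the climb to that closure? If a colleague asks for the barrier, which number do I write in my notebook? Does it change with the kind of energy I quote, or with the place I start counting?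

Energies are given in electronic energy at ωB97M-V/def2-TZVP//B3LYP-D3(BJ)/def2-SVP in the gas phase, unless something else is named, and a barrier is counted from the reactant at its lowest located minimum. The calculation puts the saddle point at a 1.3 kcal/mol barrier in electronic energy above the reactant at its lowest located minimum at ωB97M-V/def2-TZVP//B3LYP-D3(BJ)/def2-SVP in the gas phase. Now for the kinds of energy, one at a time. Next comes a 1.2 kcal/mol barrier in electronic energy with zero-point energy above the reactant at its lowest located minimum at ωB97M-V/def2-TZVP//B3LYP-D3(BJ)/def2-SVP in the gas phase. Enthalpy is the next kind, and here the step has a 0.6 kcal/mol barrier in enthalpy above the reactant at its lowest located minimum at ωB97M-V/def2-TZVP//B3LYP-D3(BJ)/def2-SVP in the gas phase.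

The free energy of activation is the gap in free energy between the reactant and the saddle point. The harmonic treatment gives a 2.2 kcal/mol barrier in free energy (harmonic, 1 atm) above the reactant at its lowest located minimum at ωB97M-V/def2-TZVP//B3LYP-D3(BJ)/def2-SVP in the gas phase. A change of standard state brings a 2.2 kcal/mol barrier in free energy (harmonic, 1 M) above the reactant at its lowest located minimum at ωB97M-V/def2-TZVP//B3LYP-D3(BJ)/def2-SVP in the gas phase. The treatment of the low modes then brings a 1.7 kcal/mol barrier in free energy (low modes after Grimme, 1 atm) above the reactant at its lowest located minimum at ωB97M-V/def2-TZVP//B3LYP-D3(BJ)/def2-SVP in the gas phase. Its companion at the other standard state is a 1.7 kcal/mol barrier in free energy (low modes after Grimme, 1 M) above the reactant at its lowest located minimum at ωB97M-V/def2-TZVP//B3LYP-D3(BJ)/def2-SVP in the gas phase.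

Where does the count start? Up to now the zero has been the reactant at its lowest located minimum. The path has a starting point of its own, and from there the step shows a 1.2 kcal/mol barrier in electronic energy above the minimum at the reactant end of the path at ωB97M-V/def2-TZVP//B3LYP-D3(BJ)/def2-SVP in the gas phase.

Now to where the closure leads. The step ends at a -65.9 kcal/mol reaction energy in electronic energy between the minima at the two ends of the path at ωB97M-V/def2-TZVP//B3LYP-D3(BJ)/def2-SVP in the gas phase. The geometry method gives a -58.7 kcal/mol reaction energy in electronic energy between the minima at the two ends of the path at B3LYP-D3(BJ)/def2-SVP in the gas phase.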